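In `COC(=O)C[C:4]#[N+:6][N-:7][C:1](C)=[CH2:5]>>COC(=O)C[C:4]1=[N:6][N:7]=[C:1](C)[CH2:5]1`, a methylene group bearing a methyl ester sits on C4, and a methyl group sits on C1, next to the terminal methylene carbon C5. As drawn, from left to right, this step is a 1,5-electrocyclisation of an N-vinyl nitrile imine. The reactant is an open chain with formal charges on two adjacent atoms: N6 bears the positive charge and N7 the negative one. C4 is joined to N6 by a triple bond, and N7 is joined by a single bond to C1, which carries the double bond to C5. C4 and C5 are the two ends of the five-atom unit C4, N6, N7, C1, C5. The product is a neutral molecule with a five-membered ring of three carbons and two adjacent nitrogens. The one new bond is C4-C5, which closes that ring. C4-N6 drops to a double bond. C1-C5 drops to a single bond. N7-C1 rises to a double bond. Both formal charges are gone on the product side, and no pair of bonded atoms on the reactant side is parted. C5, a methylene end in the reactant, is a ring methylene in the product, with a single bond to each of C4 and C1. A reaction energy here is the product side's energy less the reactant side's, taken between the reactant and the product, each at its lowest located minimum; the class is one in which one molecule becomes another; everything here is at B3LYP-D3(BJ)/def2-SVP in the gas phase, the geometries and harmonic frequencies too; free energies are for ideal gases at 298.15 K, each species at 1 atm. In electronic energy the reaction energy is -42.4 kcal/mol, in free energy -40.2 kcal/mol: this step's correction comes to +2.2 kcal/mol. The number of molecules stays the same, so translation and nearly all rotation carry over: the entropy term alone comes to +1.8 kcal/mol; the rest of the correction, +0.4 kcal/mol, is zero-point energy and thermal enthalpy. Whatever the class, over 14,077 computed steps in which one molecule becomes another, the largest with 26 non-hydrogen atoms, the middle one of the corrections is 0.0 kcal/mol; four in five stay between -1.7 kcal/mol and +2.8 kcal/mol; for a step whose class is not counted, that gives: the electronic reaction energy as it stands, margin 2.8 kcal/mol. In this class by itself 133 steps are counted: a median correction of +3.5 kcal/mol, with four in five from +2.4 kcal/mol to +4.0 kcal/mol; this step lies under that range. The class's rule gives a further step's reaction energy in free energy as its electronic reaction energy plus 3.5 kcal/mol, give or take 1.1 kcal/mol, as far as that range reaches from the median; the margins told here describe the correction's spread, not the reaction energy's accuracy. This step by the coarser rule: -42.4 kcal/mol unchanged, against -40.2 kcal/mol from the calculation, a gap of 2.2 kcal/mol, inside that rule's margin of 2.8 kcal/mol. By the class's rule the estimate is -42.4 kcal/mol plus 3.5 kcal/mol, or -38.9 kcal/mol: a gap of 1.3 kcal/mol to the computed -40.2 kcal/mol, outside that rule's margin of 1.1 kcal/mol; the nearer estimate is the class's. With the geometries unchanged, a better level, ωB97M-V/def2-TZVP, gives this step an electronic reaction energy of -54.4 kcal/mol.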